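In `[H]/N=[CH:7]\[CH2:3][C:6](=O)[CH2:2]C>>O=[C:6]=[CH2:3].[H]/N=[CH:7]\[CH2:2]C` you have one bond to make, C2-C7, and two to break, C3-C7 and C2-C6. Steps of two public data sets, computed anew, with the same pattern of forming, breaking and order-changing bonds between the same elements make up its class.

What is the reactant? You are looking at an open chain that holds two functional groups, a ketone and an imine. C6 is the ketone carbon: it carries the oxygen by a double bond and has C2 on one side and C3 on the other. C3 is a methylene carbon, and it links C6 to C7. C7 is the imine carbon: it bears one hydrogen, a double bond to nitrogen and a single bond to C3, and the nitrogen carries one hydrogen of its own. C2 is a methylene carbon too, and it carries a methyl group. No atom in the reactant or in either product has a formal charge.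

Which atoms take part? Four carbons do: C2, C3, C6 and C7. Does any hydrogen change its place? None does: C2 and C3 each hold two hydrogens on both sides of the arrow, and C7 keeps its one hydrogen. The oxygen, the nitrogen and the methyl group keep their bonds as well.

What happens to the skeleton? C3-C7 breaks and C2-C7 forms, and in the same step C2-C6 breaks and C3-C6 rises to a double bond. At the saddle point the reacting atoms form a ring of four atoms.

What do you have on the product side? You have two molecules. One is ketene, with C6 bearing the oxygen and C3 by double bonds and C3 ending the molecule as a methylene carbon. The other is an imine in which C7 now bears C2, and C2 bears the methyl group.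

Geometries from B3LYP-D3(BJ)/def2-SVP; on them electronic energies in the gas phase, barriers from the minimum at the reactant end of the path. The barrier of this step: 91.0 kcal/mol at B3LYP/def2-SVP; 89.9 kcal/mol at B3LYP-D3(BJ)/def2-SVP; the move, -1.1 kcal/mol. That move has a median of -0.5 kcal/mol in its class (413 steps computed alike) and runs from -1.3 kcal/mol to +0.1 kcal/mol in eight of ten: this step lies inside that span. The class's median move, -0.5 kcal/mol, is small: what counts on a next step of this class computed alike is the allowance: the barrier at B3LYP/def2-SVP with the median added came within 0.8 kcal/mol of the barrier at B3LYP-D3(BJ)/def2-SVP in eight of ten or more of these steps. For this step the sum is 90.5 kcal/mol and the barrier at B3LYP-D3(BJ)/def2-SVP 89.9 kcal/mol: 0.6 kcal/mol apart, within the allowance; taken as it is, the barrier at B3LYP/def2-SVP misses that at B3LYP-D3(BJ)/def2-SVP by 1.1 kcal/mol; this step is one of the 413 steps counted.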